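`C=C1C(=O)O[C@H](C2=C(C)[C@H](OC)CC2=O)[C@@H]1[C@@H](O)C[C:4](C)=[O:7].[FeH2:3]<-1<-2(<-[P](C(C)C)(CC[NH:5]1CC[P:8]2(C(C)C)C(C)C)C(C)C)<-[C-]#[O+]`

We start with what stays the same on both sides of the step: the five-membered lactone ring with its methylene, the five-membered enone ring with its methoxy group, the free hydroxyl, and H3a on Fe3. On the board the step reads: `C=C1C(=O)O[C@H](C2=C(C)[C@H](OC)CC2=O)[C@@H]1[C@@H](O)C[C:4](C)=[O:7].[FeH2:3]<-1<-2(<-[P](C(C)C)(CC[NH:5]1CC[P:8]2(C(C)C)C(C)C)C(C)C)<-[C-]#[O+]>>C=C1C(=O)O[C@H](C2=C(C)[C@H](OC)CC2=O)[C@@H]1[C@@H](O)C[C@H:4](C)[O-:7].[FeH+:3]<-1<-2(<-[P](C(C)C)(C(C)C)CC[NH:5]2CC[P:8]1(C(C)C)C(C)C)<-[C-]#[O+]`. What happens here is the shift of a hydride from a pincer complex of iron to a carbonyl group, as far as the ion pair. In the drawing an arrow marks a bond for which the ligand gives both electrons. OrbMol v2 (a neural network potential) provided both geometries and energies. In the starting complex Fe3 holds carbon monoxide and an amine pincer with two diisopropylphosphino arms. Fe3 also holds H3b and H3a. At the start the two drawn molecules make up one complex. On the organic partner, C4 is a ketone carbon, bonded to O7, a methyl group and a methylene. We watch that carbonyl from here on, with N5-H5 on the pincer standing by. By the drawing, C4-H3b forms, and Fe3-H3b breaks. The complex was taken as a singlet throughout.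

The forecaster was given the structures, the type of step, the method and a remark on the start, and no number. The forecaster read the iron as an electron-rich centre bearing a pair of hydrides, and took H3b to be the one opposite the other hydride, which left it loosely held and strongly hydridic. Carbon monoxide withdrew some density, it reasoned, but the phosphine arms and the amine donor kept the metal rich enough to deliver the hydride readily. The forecaster judged C4 a plain aliphatic ketone carbon, only mildly electrophilic, with no conjugation to lose, and it reasoned that the methyl and methylene neighbours left access easy despite the large lactone fragment further along the chain. It expected H5 to hydrogen-bond to O7 as charge built, with the free hydroxyl helping too, and it judged these contacts vital in the gas phase, where separating charge was costly. An ion pair held by those contacts seemed likely to lie uphill or about level, which pointed to a late saddle point with the carbon-hydrogen bond well advanced and the iron-hydrogen bond clearly stretched. As the outer-sphere path needed no ligand to leave, it settled on a modest barrier.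

Now the board fills up with results. Where is H3b in flight, between C4 and Fe3? C4-H3b is 1.64 Å at the saddle, and Fe3-H3b comes to 1.63 Å at the saddle. The guess for C4-H3b in the transition state, 1.55 Å, lay 0.09 Å too short. The guess of 1.72 Å for Fe3-H3b at the saddle proved 0.09 Å too long. Where does O7 stand against H5? O7···H5 stands at 2.05 Å at the saddle point, and N5-H5 is 1.03 Å at the transition state. O7-C4 is 1.25 Å at the saddle. What does the frame around the iron look like? Fe3-N5 is 2.09 Å at the saddle point, and Fe3-P8 stands at 2.21 Å at the saddle point. Fe3-H3a is 1.55 Å in the transition structure. Where does the step land? The step ends at an ion pair, in which O7 is held by H5 on N5. At the end H3b still bridges to Fe3, a contact that is not drawn. No bond lengths are given for the start and the end, as too few were checked. OrbMol v2 was fitted to ωB97M-V/def2-TZVPD; a small network taught at this level on like steps corrected its electronic energies. Now we turn to the energies on the board. Numbers mean gas-phase electronic energy, measured from the starting form. The step has to clear a barrier that comes to 4.6 kcal/mol. The barrier is counted from a single arrangement and conformer of the partners, and a lower one may exist. The guess for the barrier, 12.0 kcal/mol, ended up 7.4 kcal/mol too high. The end minus the start comes to 0.0 kcal/mol, and the two count as level. Zero-point energy is missing from the electronic energies, and a hydrogen moves in this step. The remaining steps of the cycle were not computed.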